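What does exchanging the methoxycarbonyloxy group of an aldehyde for a fluoro group do to the barrier and to the transition state of its addition to a chlorofuran?

Two bonds have to form in `Cl[c:6]1o[cH:3][cH:2][cH:8]1.COC(=O)OC[CH:7]=[O:1]>>COC(=O)OC[C@@H:7]1[C@@:6]2(Cl)O[C@H:3]([CH:2]=[CH:8]2)[O:1]1`: C6-C7, which joins the ring carbon that carries the chlorine to the aldehyde carbon, and C3-O1, which joins the other ring carbon beside the ring oxygen to the aldehyde oxygen. No bond breaks as drawn. Around the new bonds the drawing changes as well: C7-O1 drops to a single bond, C6-C8 and C2-C3 each drop to a single bond, and C8-C2 rises to a double bond. The chlorine stays on C6, and the ring oxygen stays bonded to both C6 and C3, where it ends up as a bridge.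

The two reactions differ in one group. The methoxycarbonyloxy member uses the aldehyde `COC(=O)OC[CH:7]=[O:1]`, the fluoro member uses `[O:1]=[CH:7]CF`, and both meet `Clc1ccco1`. In each aldehyde the group stands on the methylene carbon bonded to C7. That methylene carbon gains no bond and loses none, but its neighbour C7 gains one. The change therefore lies next to a reacting atom and stays outside the set of reacting atoms.

Three questions are open. How high is the barrier in each member? How far has C6-C7, the new bond at the carbon beside the exchanged group, come at the transition state? And how far has C3-O1, at the other end of the reacting system, come?

Throughout, unless the sentence names something else, read every energy as electronic energy at ωB97M-V/def2-TZVP on geometries from B3LYP-D3(BJ)/def2-SVP in the gas phase and every barrier as measured from the separated molecules. In the calculation, from the fluoro member to the methoxycarbonyloxy member the barrier in electronic energy above the separated molecules at ωB97M-V/def2-TZVP//B3LYP-D3(BJ)/def2-SVP in the gas phase goes down by 1.1 kcal/mol, from 21.6 kcal/mol to 20.5 kcal/mol.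

Now to the saddle points themselves. In the methoxycarbonyloxy member the reacting atoms form a ring of six atoms, endo, and in the fluoro member they form a ring of six atoms, endo. C6-C7 comes up for inspection, then C3-O1. Here the bond orders are of Wiberg's kind, in the IAO basis, at B3LYP-D3(BJ)/def2-SVP. Side by side, the two members are about the same in the C6-C7 distance, the C3-O1 distance, the mean share of their change in bond order that the two forming bonds have made and the synchronicity, all at the transition state. As for the place of the saddle point on the path, the transition state is central in both members.

The step ends at `COC(=O)OC[C@H]1O[C@H]2C=C[C@]1(Cl)O2` in one member and at `FC[C@H]1O[C@H]2C=C[C@]1(Cl)O2` in the other, and the reaction energy in electronic energy between the separate, relaxed molecules of the two sides at ωB97M-V/def2-TZVP//B3LYP-D3(BJ)/def2-SVP in the gas phase for the methoxycarbonyloxy member, -3.7 kcal/mol, is lower than that for the fluoro member, -2.2 kcal/mol. Seen at the level of the geometries, the barrier in electronic energy above the separated molecules at B3LYP-D3(BJ)/def2-SVP in the gas phase for the methoxycarbonyloxy member, 17.5 kcal/mol, is lower than that for the fluoro member, 19.4 kcal/mol.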